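Problem. The ether `CCOCC1CC1` falls apart into ethene, dihydrogen and cyclopropanecarbaldehyde: `C1CC1[CH2:4][O:2][CH2:1][CH3:3]>>[CH2:3]=[CH2:1].[H][H].C1CC1[CH:4]=[O:2]`. How high is the barrier above the reactant, and what kind of transition state does the step have? The energies at B97-D3/def2-mSVP are electronic energies in the gas phase, each side as the set optimised it, the molecules of a side together as one complex: the energies and the saddle point come from the data set of Grambow, Pattanaik and Green, which checked that the motion of the imaginary mode fits the bonds that change and reports no path followed down from the saddle point. Ours, at B3LYP-D3(BJ)/def2-SVP on the set's geometries, are the bond orders (Wiberg, IAO basis), the IAO charges and any energy named at that level.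

Which bonds change? In the reactant the ethyl group hangs on O2 through C1, and its methyl carbon C3 carries H3. On the other side of O2 stands C4, which carries H4 and the cyclopropyl ring. C3-H3 breaks, C1-O2 breaks and C4-H4 breaks, while H3-H4 forms. C3-C1 rises to a double bond, and O2-C4 rises to a double bond.

What shape does the saddle point have? The reacting atoms H3, C3, C1, O2, C4 and H4 form a ring of six atoms.

What would one expect for the barrier? The forecaster reasoned that two hydrogens from plain carbon-hydrogen bonds would get little polar help in pairing up. It thought that the cyclopropyl group should support positive charge growing at C4 and would ease the climb somewhat. The forecaster assumed that eliminations of dihydrogen through such a ring should be very costly, and that the functional and small basis would give somewhat low values.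

What would one expect for the two lengths? The forecaster pictured a dihydrogen unit that should be well formed yet stretched. It reasoned that the loosened ethyl fragment would hand over H3, and that C3-H3 should be strongly stretched but not broken.

How high is the climb? The calculation finds a barrier of 64.5 kcal/mol above the reactant. The blind forecast of 84.0 kcal/mol for the barrier was 19.5 kcal/mol too high. The other side of the step shows a reaction energy that comes to 30.1 kcal/mol. For the way back there is a reverse barrier above the products' complex that comes to 34.4 kcal/mol.

How long are the changing bonds at the saddle point? The optimised structure has H3-H4 at 0.92 Å and C3-H3 at 1.45 Å and C1-O2 at 2.16 Å and C4-H4 at 1.47 Å at the transition state. On the new bond between the hydrogens: the forecast of 0.98 Å for H3-H4 was 0.06 Å too long, which counts as a hit. The forecast of 1.50 Å for C3-H3 was 0.05 Å too long, which counts as a hit.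

How far have the bonds come? By the computed bond orders, on average the four forming and breaking bonds stand at 59% of their change in bond order. As to the kind of saddle point, this is a central transition state.

Answer: a barrier of 64.5 kcal/mol above the reactant at B97-D3/def2-mSVP; a central transition state.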